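All right, let us put the two molecules on the board, with labels on the reacting atoms: `CO[CH:1]=[CH2:9].N#Cc1cccc([C:8](=[O:6])[O:3][OH:2])c1>>CO[C@H:1]1[CH2:9][O:2]1.N#Cc1cccc([C:8]([OH:6])=[O:3])c1`. Start with the alkene. C1 carries a methoxy group, and C9 is a bare methylene end. Now the other partner. O2 is the outer oxygen of the peroxide link and bears H2, while O3 is the inner oxygen and sits on C8. C8 also holds the carbonyl oxygen O6, and the benzene ring on C8 carries a cyano group.

As drawn, from left to right, this step is an epoxidation of an alkene by a peracid (the Prilezhaev reaction).

From the two sides we can read what has to change. C9-O2 forms and C1-O2 forms, so a ring closes on O2. O2-O3 breaks and O2-H2 breaks, and H2-O6 forms. C9-C1 drops to a single bond, C8-O6 drops to a single bond, and O3-C8 rises to a double bond.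

All of this passes through one saddle point. What number do we call its barrier? How far does that number move as we change what we count?

We need a starting convention: what follows is electronic energy at ωB97M-V/def2-TZVP on geometries from B3LYP-D3(BJ)/def2-SVP in the gas phase, with each barrier counted from the separated molecules, wherever nothing else is named. On this footing the calculation finds a barrier that comes to 18.9 kcal/mol in electronic energy above the separated molecules at ωB97M-V/def2-TZVP//B3LYP-D3(BJ)/def2-SVP in the gas phase.

We go up the ladder one kind of energy at a time, and zero-point energy comes on first. That rung has a barrier that comes to 19.0 kcal/mol in electronic energy with zero-point energy above the separated molecules at ωB97M-V/def2-TZVP//B3LYP-D3(BJ)/def2-SVP in the gas phase. At B3LYP-D3(BJ)/def2-SVP in the gas phase, electronic energy with zero-point energy in place of electronic energy moves the barrier, counted from the separated molecules, by 0.1 kcal/mol: the two values count as about the same.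

The enthalpy of activation is the difference in enthalpy between the saddle point and the separated molecules, with the vibrational and thermal terms counted in. The next rung has a barrier that comes to 19.0 kcal/mol in enthalpy above the separated molecules at ωB97M-V/def2-TZVP//B3LYP-D3(BJ)/def2-SVP in the gas phase.

Free energy comes next on the board. Here we have a barrier that comes to 29.9 kcal/mol in free energy (harmonic, 1 atm) above the separated molecules at ωB97M-V/def2-TZVP//B3LYP-D3(BJ)/def2-SVP in the gas phase. At B3LYP-D3(BJ)/def2-SVP in the gas phase, free energy (harmonic, 1 atm) in place of electronic energy raises the barrier, counted from the separated molecules, by 11.0 kcal/mol.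

What happens when the low modes get their own treatment? The calculation now has a barrier that comes to 31.5 kcal/mol in free energy (low modes after Grimme, 1 atm) above the separated molecules at ωB97M-V/def2-TZVP//B3LYP-D3(BJ)/def2-SVP in the gas phase. At B3LYP-D3(BJ)/def2-SVP in the gas phase, free energy (low modes after Grimme, 1 atm) in place of electronic energy raises the barrier, counted from the separated molecules, by 12.6 kcal/mol.

The standard state remains, and which one do we take? That choice brings us to a barrier that comes to 29.6 kcal/mol in free energy (low modes after Grimme, 1 M) above the separated molecules at ωB97M-V/def2-TZVP//B3LYP-D3(BJ)/def2-SVP in the gas phase. Its partner on the harmonic side is a barrier that comes to 28.0 kcal/mol in free energy (harmonic, 1 M) above the separated molecules at ωB97M-V/def2-TZVP//B3LYP-D3(BJ)/def2-SVP in the gas phase.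

Where does the step lead? The step has a reaction energy of -54.7 kcal/mol in electronic energy between the minima at the two ends of the path at ωB97M-V/def2-TZVP//B3LYP-D3(BJ)/def2-SVP in the gas phase. The step shows a reaction energy of -55.0 kcal/mol in electronic energy between the minima at the two ends of the path at B3LYP-D3(BJ)/def2-SVP in the gas phase.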